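`c1cc(c[c:2]c1OC[CH:3]=[CH2:8])/C=C1/C(O)=C(c2ccc(c(O)c2)O)C(O1)=O`

An allyloxy group sits next to the radical carbon C2 on the arene in `c1cc(c[c:2]c1OC[CH:3]=[CH2:8])/C=C1/C(O)=C(c2ccc(c(O)c2)O)C(O1)=O>>OC1=C(c2ccc(O)c(c2)O)C(O/C1=C\c1c[c:2]2c(cc1)OC[C@H:3]2[CH2:8])=O`. C3 is the inner alkene carbon, bonded to the methylene that carries the ether oxygen, and C8 is the terminal alkene carbon.

Which bonds change? C3-C2 is the one bond that forms. C8-C3 becomes a single bond, and the product carries its radical on C8. As drawn, the step is an attack of an aryl radical on an allyl group that closes a five-membered ring.

What would one expect from these structures? The forecaster reasoned that an aryl radical would be very reactive and that the new carbon-carbon bond would outweigh the lost alkene pi bond. The forecaster expected this gain to keep the barrier low and the forming bond long at the saddle point. The forecaster argued that the tether would hold the alkene close to C2. Swinging the allyl group into place and an imperfect angle of attack should still cost some energy.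

How far apart are C3 and C2 at the saddle? The computed structure has C3-C2 of length 2.32 Å in the transition state. The guess of 2.32 Å for C3-C2 is exactly the calculated value.

What of the alkene bond? The computation yields C8-C3 of length 1.32 Å at the path's start, a C8-C3 distance of 1.34 Å in the transition state and a C8-C3 distance of 1.48 Å at the product end of the path. The new ring bond comes to a C3-C2 distance of 1.52 Å at the product end.

How high does the barrier lie? The zero is the starting minimum, with gas-phase electronic energy. Structures and energies were obtained with a neural network potential named OrbMol v2. This ring closure has a barrier that comes to 2.7 kcal/mol. The blind guess of 5.0 kcal/mol for the barrier lies 2.3 kcal/mol over the calculated value. The path was followed from a single starting conformer.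

Where does the step finish in energy? The closure has a reaction energy that comes to -34.3 kcal/mol between the path's two minima. The potential was fitted to ωB97M-V with def2-TZVPD.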